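Reacting atoms, as drawn: `[CH2:8]=[S+:7][O-:5].C/[CH:3]=[CH:9]\c1cc(F)cc(F)c1>>C[C@@H:3]1[O:5][S:7][CH2:8][C@@H:9]1c1cc(F)cc(F)c1`. The step drawn here, read from left to right, is a 1,3-dipolar cycloaddition of a sulfine (a thiocarbonyl oxide) to an alkene.

The alkene has a methyl group on C3 and, on C9, a phenyl ring with fluorine at both meta positions. These two groups stand cis across the C3-C9 double bond, and C3 and C9 each carry one hydrogen. In the sulfine, C8 is a methylene end doubly bonded to S7, and S7 is singly bonded to O5, with a formal positive charge on S7 and a formal negative charge on O5. The product side holds one neutral molecule, a five-membered ring in which O5 and S7 are neighbours. The new bonds are C8-C9 and O5-C3, and they close the ring C3, O5, S7, C8, C9. C8-S7 drops to a single bond, and C3-C9 drops to a single bond. In the product, C3 carries the methyl group, a hydrogen, O5 and C9, while C9 carries the aryl ring, a hydrogen, C8 and C3; both are drawn as stereocentres. S7 has single bonds to O5 and C8 and no formal charge, and C8 is a methylene group between S7 and C9.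

The energies are electronic, in the gas phase; a reaction energy is the difference between the separate, relaxed molecules of the two sides; both levels are run on one set of geometries, from B3LYP-D3(BJ)/def2-SVP. For this step the calculation gives a reaction energy of -38.3 kcal/mol at B3LYP/def2-SVP and of -46.5 kcal/mol at B3LYP-D3(BJ)/def2-SVP: the reaction energy shifts by -8.2 kcal/mol. Over 512 counted steps of this class, the same change of level shifts the reaction energy by -9.6 kcal/mol in the median, by -11.6 kcal/mol to -7.4 kcal/mol in eight of ten; this step is among those counted and lies inside that span. For a further step of this class, the class's rule gives its reaction energy at B3LYP-D3(BJ)/def2-SVP as the one at B3LYP/def2-SVP less 9.6 kcal/mol, usually to within 2.2 kcal/mol, that span's farthest reach from its median; it is the shift's spread that the margin measures: how near either level comes to the true value is another matter. This step by the rule: -38.3 kcal/mol less 9.6 kcal/mol comes to -47.9 kcal/mol, where B3LYP-D3(BJ)/def2-SVP gives -46.5 kcal/mol; the difference, 1.4 kcal/mol, is inside the margin.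

How often such an estimate holds was counted on some computed cases of the class; for further cases it may hold less often.

The def2-SVP basis is too small for the bonds of oxidised sulfur. This step's reaction energy is better taken from ωB97M-V/def2-TZVP, which on the same geometries gives -38.3 kcal/mol.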